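The question is how high the barrier is, and what the transition state looks like, when `[CH2:6]=[NH+:1][CH-:7]N` and `C[CH2:9][C:8]#N` give `CCCNC(N)C#N`.

The forecaster saw only the structures, the bonds that change, the level and the medium, and it saw no number of the calculation. Partner A is `[CH2:6]=[NH+:1][CH-:7]N`, which bears N1, C6 and C7, and partner B is `C[CH2:9][C:8]#N`, which bears C8 and C9. C7 carries the amino group and a formal negative charge, and N1 carries a formal positive charge and a double bond to C6. In partner B the cyano carbon C8 is bonded to C9, the methylene carbon of the ethyl group. The new bonds C7-C8 and C6-C9 form, C9-C8 breaks, and the transition state has a ring of five reacting atoms.

The forecaster reasoned that C7 would be the nucleophilic end of partner A and C6 its electrophilic end, a premise that is probably mistaken, since the amino donor on C7 should make C6 the nucleophilic end. From that premise it reasoned that C7 would attack C8 and that C9 would pass to C6 in one cyclic transition state. The forecaster thought that C9-C8 would be no especially weak bond and that nothing except the late bond to C6 would support the departing C9. The forecaster reasoned that this sigma bond would have to be largely broken while both new bonds were still long, so the step should cost more than a cycloaddition across a pi bond. It guessed a figure for the barrier. The forecaster expected C7-C8 to be the more advanced forming bond, since on its premise the electron flow would start at C7. It expected C6-C9 to lag somewhat, since that bond would depend on the release of the ethyl fragment. It guessed a length for each of the two. The forecaster concluded that the transition state would be central, with both forming bonds still long and the breaking bond stretched.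

What follows is electronic energy at ωB97M-V/def2-TZVP on geometries from B3LYP-D3(BJ)/def2-SVP in the gas phase wherever nothing else is named, with each barrier counted from the complex of the two partners. The step as a whole comes with a -44.6 kcal/mol reaction energy in electronic energy between the minima at the two ends of the path at ωB97M-V/def2-TZVP//B3LYP-D3(BJ)/def2-SVP in the gas phase. The barrier in electronic energy above the complex of the two partners in the gas phase, always with the saddle point and the minima on both sides as optimised at B3LYP-D3(BJ)/def2-SVP, comes to 44.6 kcal/mol at B3LYP-D3(BJ)/def2-SVP, 46.2 kcal/mol at M06-2X/def2-TZVP and 45.2 kcal/mol at ωB97M-V/def2-TZVP. The blind forecast of 48.0 kcal/mol for the barrier in electronic energy above the complex of the two partners at ωB97M-V/def2-TZVP//B3LYP-D3(BJ)/def2-SVP in the gas phase lies 2.8 kcal/mol over the calculated value.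

On the cost of reshaping, the electronic distortion energy of partner B at B3LYP-D3(BJ)/def2-SVP in the gas phase, 69.8 kcal/mol, is larger than that of partner A, 26.4 kcal/mol. Against it stands an electronic interaction energy of -60.2 kcal/mol between the two distorted partners at the transition state at B3LYP-D3(BJ)/def2-SVP in the gas phase. Among the frontier orbitals, the gap from the HOMO of partner B to the LUMO of partner A at B3LYP-D3(BJ)/def2-SVP, 9.2 eV, is larger than the gap from the HOMO of partner A to the LUMO of partner B at B3LYP-D3(BJ)/def2-SVP, 4.7 eV.

The geometry comes next. Along the new bond on C8, the path ends with C7-C8 measuring 1.50 Å at the product end of the path, and the saddle point has C7-C8 measuring 1.57 Å at the transition state. The forecast of 2.10 Å for C7-C8 is 0.53 Å longer than the calculated value. The other new bond, on C9, shows C6-C9 measuring 1.54 Å at the product end of the path and C6-C9 measuring 2.44 Å at the transition state. The forecast of 2.25 Å for C6-C9 is 0.19 Å shorter than the calculated value. The bond that breaks shows C9-C8 measuring 1.46 Å at the reactant end of the path and C9-C8 measuring 1.94 Å at the transition state.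

By bond order is meant the Wiberg bond order in the IAO basis, by charge the IAO charge, at B3LYP-D3(BJ)/def2-SVP. On charge, partner A has given up 0.41 e of charge at the transition state, and partner B has taken up 0.41 e of charge at the transition state. The saddle point carries a C7-C8 bond order of 0.86 at the transition state, a C6-C9 bond order of 0.32 and a C9-C8 bond order of 0.55. How far has each bond come? C7-C8 has covered 88% of the way to its product bond order, C6-C9 has covered 31% of the way to its product bond order, and C9-C8 has covered 49% of the way to its product bond order. On average the three forming and breaking bonds stand at 56% of their change in bond order, with a synchronicity of 0.72 at the transition state. The blind forecast that the transition state would be central holds: the transition state is central.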